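`C[CH:1]=[O:12].C[CH:4]=[O:3]>>C[C@@H:1]1[O:12][C@H:4](C)[O:3]1` is the first reaction, and `O=[C:8](O)[NH:10][NH:6][NH:13][NH2:2]>>O=[C:8](O)[NH2:2].[H]/[N:13]=[NH+:6]/[NH-:10]` is the second reaction. Which of the two has the higher barrier, the joining of two acetaldehyde molecules into a four-membered ring or the splitting of a chain of four nitrogens that carries a carboxylic acid group, and how wide is the gap between them in electronic energy and in free energy?

Start with the first reaction. Both starting materials are acetaldehyde, `C[CH:1]=[O:12]` and `C[CH:4]=[O:3]`: a methyl group on a carbonyl carbon that also bears one hydrogen and has a double bond to oxygen. In one molecule the carbonyl carbon is C1 and its oxygen is O12; in the other the carbon is C4 and the oxygen is O3. The oxygen of each molecule goes to the carbonyl carbon of its partner. C1-O3 forms and O12-C4 forms. C1-O12 drops to a single bond, and C4-O3 drops to a single bond. The product `C[C@@H:1]1[O:12][C@H:4](C)[O:3]1` is a ring of four atoms, C1, O12, C4 and O3, in which carbon and oxygen alternate. Each ring carbon keeps its methyl group and its hydrogen and now has two single bonds to oxygen; both ring carbons are drawn as stereocentres. Nothing leaves: every atom of the two aldehydes is in the product, and the two carbonyl groups are gone. At the saddle point the reacting atoms form a ring of four atoms.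

The second reaction has one starting material, `O=[C:8](O)[NH:10][NH:6][NH:13][NH2:2]`. It is an open chain. At one end sits a carboxylic acid group whose carbon is C8; C8 is bonded to N10, and the chain runs on through N6 and N13 to the terminal amino group N2. Every nitrogen carries hydrogen, one each on N10, N6 and N13 and two on N2. The amino end of the chain comes round to the carbonyl carbon: C8-N2 forms. N10-C8 breaks. The acid carbon swaps one nitrogen neighbour for another. N13-N2 breaks, which frees the amino nitrogen from the chain. N6-N13 rises to a double bond. Two molecules are there at the end. One is carbamic acid, `O=[C:8](O)[NH2:2]`, with the amino group N2 on C8. The other is the three-nitrogen fragment `[H]/[N:13]=[NH+:6]/[NH-:10]`, drawn with a positive charge on the middle atom N6 and a negative charge on N10. Each of its three nitrogens still carries one hydrogen. At the saddle point the reacting atoms C8, N10, N6, N13 and N2 form a ring of five atoms.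

Read side by side, the drawings have some things in common. Each reaction goes through a ring of reacting atoms, each makes a bond from a carbonyl carbon to a heteroatom, and in each all hydrogens stay on the atoms that held them at the start. They part in much else. The first reaction builds bonds only between carbon and oxygen and ends in one neutral ring; the second reaction breaks a carbon-nitrogen and a nitrogen-nitrogen bond, keeps its carbonyl group, and ends in two fragments, one of them drawn with separated charges. The first reaction uses up two double bonds; the second reaction creates one. On what goes in, two molecules go into the first reaction, one into the second reaction; in neither is a hydrogen among the atoms whose bonds form or break.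

All barriers here stand at ωB97M-V/def2-TZVP on geometries from B3LYP-D3(BJ)/def2-SVP in the gas phase; the first reaction's barriers are counted from the separated molecules, the second's from the minimum at the reactant end of the path. Zero-point and thermal terms come from a frequency calculation at B3LYP-D3(BJ)/def2-SVP, at 298.15 K. The acetaldehyde pair comes first. From electronic energy to free energy, the first reaction's barrier in kcal/mol reads 36.3 (electronic energy), 38.4 (zero-point energy added), 37.4 (enthalpy), 50.7 (free energy, harmonic, 1 atm), 48.9 (free energy, low modes after Grimme, 1 M). From electronic energy to free energy, the second reaction's barrier in kcal/mol reads 50.3 (electronic energy), 49.1 (zero-point energy added), 48.2 (enthalpy), 50.9 (free energy, harmonic, 1 atm), 50.4 (free energy, low modes after Grimme, 1 M). One saddle point takes in both aldehydes; the other takes in the chain alone. At 298.15 K a move of the standard state from 1 atm to 1 M takes 1.9 kcal/mol (RT ln 24.46) off a free-energy barrier where two molecules become one saddle point, as in the first reaction; where one species goes in, as in the second reaction, it changes nothing. The low modes' treatment after Grimme moves the first reaction's barrier by +0.1 and the second's by -0.5 kcal/mol in the last step, apart from the standard state.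

With the aldehyde pair placed beside the nitrogen chain, from enthalpy to free energy (harmonic, 1 atm) the first reaction's barrier shifts by +13.3 and the second reaction's by +2.7 kcal/mol; 10.6 kcal/mol lies between the two steps, and the higher one is the first reaction's. When C1-O3 and O12-C4 form, two separate acetaldehyde molecules are one structure at the saddle point. The first reaction's step from enthalpy to free energy (harmonic, 1 atm), +13.3 kcal/mol, by its parts: +10.5 from translation, +5.4 from rotation, -2.6 kcal/mol from vibrations. The chain in which C8-N2 forms is one molecule at the start and is still one structure at its saddle point. The second reaction: translation 0.0, rotation +0.2, vibrations +2.5 kcal/mol: together the step of +2.7 kcal/mol from enthalpy to free energy (harmonic, 1 atm). For aldehyde pair and chain in turn, translation and rotation, the motion of whole molecules, move the first reaction's barrier by +15.9 and the second reaction's by +0.2 kcal/mol: in the first reaction the vibrations give back a part of what the lost motion costs. Among pairs that put a joining of two molecules beside a change within one, the step from enthalpy to free energy is the higher for the reaction from two molecules, as in 100 of 100 pairs of this kind. Two molecules that move and turn freely become one structure at the saddle point; motions of whole molecules become vibrations, entropy is lost, and at 298.15 K that loss raises the free-energy barrier. Ring closure or chain cleavage, in both reactions the step that moves the barrier most is the step from enthalpy to free energy (harmonic, 1 atm): +13.3 kcal/mol in the first, +2.7 kcal/mol in the second. Between the acetaldehyde pair and the splitting chain, the second reaction's barrier is the higher in both: by 14.0 kcal/mol in electronic energy and by 1.5 kcal/mol in free energy (low modes after Grimme, 1 M), a gap narrower by 12.5 kcal/mol.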